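Start at the reactant end of the path, where no bond has started to change: `C[CH:3]=[N+:9]=[N-:6].CC(=O)[C:7]#[CH:4]>>CC(=O)[C:7]1=[CH:4][N:6]=[N:9][C@H:3]1C`. As drawn, from left to right, this step is a 1,3-dipolar cycloaddition of a diazo compound to an alkyne.

Notes for later, read straight off the drawing. The left-hand partner, `C[CH:3]=[N+:9]=[N-:6]`, is diazoethane. Its reacting part is a chain of three atoms, C3, N9 and N6, with C3 double-bonded to N9 and N9 double-bonded to N6. The formal charges sit on the two nitrogens: plus on N9, minus on N6. C3 carries a methyl group and one hydrogen.

The right-hand partner, `[CH:4]#[C:7]C(C)=O`, is a terminal alkyne, with C7 and C4 joined by a triple bond. C7 carries an acetyl group, so the carbonyl carbon stands directly next to C7. C4 carries one hydrogen.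

Now pair up the ends. C3-C7 forms: a new bond between the methyl-bearing carbon and the acetyl-bearing carbon. N6-C4 forms: a new bond between the terminal nitrogen and the alkyne carbon that holds the hydrogen. That makes two bonds forming. Nothing is cut, since every bond present in the two partners is still there in the product. C3-N9 drops to a single bond. C7-C4 goes from triple to double as drawn. N9 and N6 are drawn doubly bonded in both the diazo partner and the product, so the drawing gives me nothing to say on that pair.

The product, `CC(=O)[C:7]1=[CH:4][N:6]=[N:9][C@H:3]1C`, is a neutral ring of five atoms. Going round it: C3, N9, N6, C4, C7, and back to C3. The formal charges are gone. The acetyl group stays on C7, which is now a ring carbon in a double bond to C4. C4 keeps its hydrogen. C3 keeps its methyl group and its hydrogen, is the one saturated ring carbon, and is drawn with a defined configuration.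

At the saddle point, the reacting atoms form a ring of five atoms.

Energies are electronic, at B3LYP-D3(BJ)/def2-SVP in the gas phase, counted from the complex of the two partners; how far a bond has come means the share made of its change in Wiberg bond order between the path's two ends. 12.1 kcal/mol up to the saddle point, -53.9 kcal/mol from end to end of the path. The saddle point in numbers: C3-C7 2.32 Å (bond order 0.26) and N6-C4 2.21 Å (bond order 0.30). On the mean the two forming bonds have come 25% of their way at the saddle point; the 233 steps of its class computed alike show a median of 27%, eight of ten between 23% and 30%: this step lies inside that span. Cut in two at their median reaction energy, -44.0 kcal/mol, these steps part so: the more downhill half has its saddle points at a median of 25%, the other half at 28%: in this class the bonds have come less far at the saddle points of the more downhill steps; this step is of the more downhill half. Beside two other classes computed alike, from the most downhill on, each with its median reaction energy and the median of how far the bonds have come at its saddle points: this step's own class, 233 steps: -44.0 kcal/mol, 27%; 97 steps of the kind a transfer of two hydrogens from an amine borane to a carbonyl group: -15.3 kcal/mol, 38%; 509 steps of the kind a Cope rearrangement: -2.0 kcal/mol, 49%. Eight of ten or more of the steps of this step's class keep within 4 points of its median; allow for as much on a next step of the class; less far the more downhill that next step is.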